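In the step `c1cn([C:4](=[CH2:7])C(C(C)(C)C)=O)c(cc1)=O.[CH:6]1CCCCC1>>C([C:4]([CH2:7][CH:6]1CCCCC1)n1c(cccc1)=O)(C(C)(C)C)=O`, C4 carries a carbonyl group with a tert-butyl group on it and the ring nitrogen of a pyridone, and it is double-bonded to the methylene carbon C7. C6 is the radical carbon of the cyclohexyl radical. As drawn, the step is an attack of a carbon radical at the unsubstituted end of an alkene that bears a carbonyl group. C7-C6 forms and C7-C4 drops to a single bond; in the product the unpaired electron sits on C4.

The forecaster reasoned that the cyclohexyl radical is nucleophilic and that the ketone on C4 makes the alkene electron-poor. Polar assistance should therefore lower the barrier. The forecaster judged that the radical at C4 would be strongly stabilised by the carbonyl group and the pyridone nitrogen. A clearly exothermic step should have an early transition state with a long forming bond. The forecaster argued that two factors would oppose a very low barrier. The pyridone and the acyl group could not both lie coplanar with the alkene, so part of the stabilisation should develop only later. Counting the barrier from the bound partners should also raise it.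

Across the three structures, the calculation gives a C7-C4 distance of 1.32 Å at the start of the path, C7-C4 measuring 1.35 Å in the transition structure and C7-C4 measuring 1.49 Å at the path's product end. The new bond appears with C7-C6 of length 2.31 Å in the transition structure, against C7-C6 measuring 1.55 Å at the product end. The blind forecast of 2.32 Å for C7-C6 at the saddle point lay 0.01 Å too long.

Now the energies. Geometries and energies were computed with the neural network potential OrbMol v2. In what follows, gas-phase electronic energy is meant, measured from the complex of both partners. The step has a barrier that comes to 6.4 kcal/mol. The blind forecast of 6.5 kcal/mol for the barrier was 0.1 kcal/mol too high. The overall balance is a -27.2 kcal/mol reaction energy from start to end of the path. The start is one located arrangement of the partners, in one conformer, which need not be the lowest. The potential imitates ωB97M-V with def2-TZVPD.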